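`F[C:2](=[CH2:4])[CH:6]=[O:8].C1C[CH:1]=[CH:3]1`

Fluorine sits on C2, the inner carbon of the alkene in `[CH2:4]=[C:2](F)[CH:6]=[O:8]`, and the aldehyde group is attached to that same carbon: C6 is the aldehyde carbon and O8 its oxygen. C4, the other alkene carbon, is a plain methylene end with two hydrogens and nothing else on it. So the four atoms C4, C2, C6 and O8 make an unbroken chain of alternating double and single bonds, with the fluorine on the second atom of that chain and a hydrogen on C6. The other molecule, `[CH:1]1=[CH:3]CC1`, is a ring of four carbons. Its double bond runs between C1 and C3, each of which carries one hydrogen, and the remaining two ring atoms are methylene groups. Only ring carbons and hydrogens stand next to C1 and C3, and the two ends of that double bond are alike as drawn.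

Put side by side, the two molecules give this reaction: `F[C:2](=[CH2:4])[CH:6]=[O:8].C1C[CH:1]=[CH:3]1>>F[C:2]1=[CH:6][O:8][C@@H:1]2CC[C@@H:3]2[CH2:4]1`. The two ends of the chain are the atoms that bond to the ring. C4-C3 forms as a new carbon-carbon bond, and O8-C1 forms as a new carbon-oxygen bond. The rest is a shift of double bonds: C4-C2 drops to a single bond, C6-O8 drops to a single bond, and C2-C6 rises to a double bond. C3-C1 drops to a single bond as well. The product, `F[C:2]1=[CH:6][O:8][C@@H:1]2CC[C@@H:3]2[CH2:4]1`, holds a new ring of six atoms: O8, C1, C3, C4, C2 and C6. The double bond of that ring lies between C2 and C6, so the fluorine again sits on an alkene carbon, and C6 now carries the ring oxygen. The four-membered ring stays, sharing C1 and C3 with the new ring, and both of those carbons are now stereocentres. At the saddle point the reacting atoms form a ring of six atoms, and the shape is exo.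

What does it cost to reach that saddle point? Energies are electronic, at B3LYP-D3(BJ)/def2-SVP; the barrier is counted from the complex of the two partners; each number in a solvent rests on single points at the gas-phase geometries and is set against the gas phase; 0.5 kcal/mol or less counts as about the same. The calculation gives this step a barrier of 21.6 kcal/mol in the gas phase. For acetonitrile, the conductor-like model lowers the barrier by 0.5 kcal/mol; SMD lowers it by 0.4 kcal/mol: both count as about the same as in the gas phase. For toluene, the conductor-like model lowers the barrier by 0.2 kcal/mol; SMD lowers it by 0.1 kcal/mol: both count as about the same as in the gas phase. In the conductor-like model the barrier comes out about the same in acetonitrile and in toluene: 0.3 kcal/mol apart. The charges are IAO charges. The labelled atoms are C1 and C3 of the four-membered ring and C2, C4, C6 and O8 of the aldehyde, and at them C4-C3 and O8-C1 form, C2-C6 rises to a double bond, and C4-C2, C6-O8 and C3-C1 drop to single bonds. The labelled atoms bear 0.26 e less charge, whatever its sign, at the transition state than at the reactant end of the path. In every 100 steps computed alike whose labelled atoms bear over 0.10 e less charge, signs aside, at the transition state, acetonitrile in the conductor-like model lowers the barrier in 31, raises it in 33 and leaves it about the same in 36: this step belongs to the 36 with about the same barrier; in SMD acetonitrile leaves this step's barrier about the same.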